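What the forecaster could see was the drawn structures, the list of bonds that change, and the level and medium of the calculation; what it could not see was any energy, length, bond order or charge. The reaction is `C[CH:8]=[O:1].O[C:3]#[CH:4]>>C[C@@H:8]1[O:1][C:3](O)=[CH:4]1`. In naming the two molecules, partner A is `C[CH:8]=[O:1]`, which bears O1 and C8, and partner B is `[CH:4]#[C:3]O`, which bears C3 and C4. As drawn, C8 carries a methyl group and a double bond to O1, and C3 carries a hydroxyl group and a triple bond to C4. Two new bonds appear in the product, C8-C4 forms and O1-C3 forms, and they close a ring of four atoms in `C[C@H:8]1[CH:4]=[C:3](O)[O:1]1`. In the drawn product C8-O1 drops to a single bond, while C3 and C4 remain joined by a double bond inside the ring.

From these structures the forecaster reasoned that a symmetric four-centre closure of two pi bonds would be unfavourable. It reasoned that the step should therefore run by a polar route with uneven bond formation. The forecaster argued that the hydroxyl group on C3 would push electron density onto C4, and that C8 would be the electrophilic site of the aldehyde. On that argument C8-C4 was expected to be the more developed of the two new bonds at the saddle point, and O1-C3 was expected to be the longer contact there. The forecaster pictured positive character building on C3 and negative character on O1, which it thought would then swing toward C3. With one bond expected to be well along and the other scarcely started, the forecaster judged that the transition state would be central overall. For the barrier the forecaster thought that the polar activation should help. It also thought that separating charge between two neutral molecules with no surrounding medium should be costly, so that the barrier should not be small.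

The geometry of the optimised saddle point comes first, where the reacting atoms form a ring of four atoms. For the carbon-carbon contact the calculation finds C8-C4 measuring 1.91 Å at the transition state, against C8-C4 measuring 1.52 Å at the product end of the path. On this distance, the blind forecast of 2.05 Å for C8-C4 at the transition state came out 0.14 Å too long, which counts as a hit. The carbon-oxygen contact is the other side of the ring, and the optimised structure has O1-C3 measuring 2.07 Å, against O1-C3 measuring 1.37 Å at the product end of the path. The blind forecast of 2.45 Å for O1-C3 at the transition state came out 0.38 Å too long.

Lengths say where the atoms are; how far the bonding has changed is a separate question, and a convention is needed for it: by bond order is meant the Wiberg bond order in the IAO basis, by charge the IAO charge, at B3LYP-D3(BJ)/def2-SVP. On that measure C8-C4 stands at 46% of its change in bond order at the transition state, and O1-C3 stands at 17% of its change in bond order. The two bonds that only change their order show a bond order of 1.27 for C8-O1 and a bond order of 2.11 for C3-C4. For the pair of new bonds, on average the two forming bonds stand at 32% of their change in bond order. Regarding the position of the saddle point along the change, the blind forecast that the transition state would be central does not hold: this is an early transition state. The fragment charges at the same point are also available: partner A has taken up 0.27 e of charge at the transition state.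

The energies remain, and their convention is stated once: energies are given in electronic energy at ωB97M-V/def2-TZVP//B3LYP-D3(BJ)/def2-SVP in the gas phase, unless something else is named, and a barrier is counted from the complex of the two partners. Between the two ends the computed path has a reaction energy in electronic energy between the minima at the two ends of the path at ωB97M-V/def2-TZVP//B3LYP-D3(BJ)/def2-SVP in the gas phase that comes to -23.7 kcal/mol. The climb to the saddle point comes out as a barrier of 51.0 kcal/mol in electronic energy above the complex of the two partners at ωB97M-V/def2-TZVP//B3LYP-D3(BJ)/def2-SVP in the gas phase. As to that height, the blind forecast of 28.0 kcal/mol for the barrier in electronic energy above the complex of the two partners at ωB97M-V/def2-TZVP//B3LYP-D3(BJ)/def2-SVP in the gas phase came out 23.0 kcal/mol too low.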